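`C=[C:4]1[O:7][C:1](=O)C[N:9]1O`

How high is the barrier of this step, and what can I carry over to a next step of its kind?

Start with the groups on the reacting atoms as the drawing has them: a hydroxy group on N9, a carbonyl oxygen on C1 and a methylene end doubly bonded to C4, in `C=[C:4]1[O:7][C:1](=O)C[N:9]1O>>O=[C:1]1C[N:9]1O.C=[C:4]=[O:7]`. What changes in this step is this: a carbon-nitrogen bond forms, a carbon-nitrogen bond breaks, a carbon-oxygen bond breaks and a carbon-oxygen single bond becomes a double bond; the class of this step holds steps that start from one molecule, taken from two public data sets and computed anew, that share one pattern of such changes with it. The sorting looks at the changing bonds and at which of them share an atom, at nothing beyond in the molecule; the members hold up to 10 non-hydrogen atoms.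

Now let us put labels on those changes. The reactant is one molecule, a cyclic ester with a ring of five atoms, in which O7 links C1 to C4. N9 is bonded to C4 and reaches C1 through a ring methylene carbon. C4 thus carries O7 and N9 beside its double bond to the methylene end.

In this step C1-O7 breaks and N9-C4 breaks. N9-C1 forms, and C4-O7 rises to a double bond. At the saddle point the reacting atoms N9, C1, O7 and C4 form a ring of four atoms.

Two molecules come out. In the one, a ring of three atoms, N9 bears C1 in place of C4, and C1 bears N9 in place of O7. In the other, ketene, C4 bears double bonds to its methylene end and to O7.

On geometries from B3LYP-D3(BJ)/def2-SVP throughout: electronic energies in the gas phase, with barriers from the minimum at the reactant end of the path. At B3LYP/def2-SVP this step's barrier is 70.8 kcal/mol, at B3LYP-D3(BJ)/def2-SVP 70.4 kcal/mol: a move by -0.4 kcal/mol. Among the 128 steps of its class computed alike the median move is -0.9 kcal/mol; between -2.0 kcal/mol and -0.4 kcal/mol lie eight of ten: this step lies at the upper edge of that span. Here the allowance outweighs the class's median move, -0.9 kcal/mol; what carries over to a next step computed alike is the barrier at B3LYP/def2-SVP plus the class's median, with an allowance of 1.1 kcal/mol, as an estimate of the barrier at B3LYP-D3(BJ)/def2-SVP: eight of ten or more of the counted steps lay inside. With nothing added this step's barriers at B3LYP/def2-SVP and at B3LYP-D3(BJ)/def2-SVP lie 0.4 kcal/mol apart; once the median is added the distance is 0.5 kcal/mol (the sum: 69.9 kcal/mol): within the allowance; for this one step adding the median widens the miss. This step is one of the 128 steps counted.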